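`c1ccc([C:1]2=[CH:9][C:3](=[O:7])[C:6](=[O:8])[O:10]2)c(C2OCCO2)c1>>c1ccc([C:1]([CH:9]=[C:3]=[O:7])=[O:10])c(C2OCCO2)c1.[C-:6]#[O+:8]`

`O=Cc1ccccc1[C:1]1=[CH:9][C:3](=[O:7])[C:6](=[O:8])[O:10]1>>O=Cc1ccccc1[C:1]([CH:9]=[C:3]=[O:7])=[O:10].[C-:6]#[O+:8]`

Taken from left to right as drawn, the one reaction is a loss of carbon monoxide from a furan-2,3-dione to an alpha-oxoketene and so is the other.

One group separates the two reactions: the 1,3-dioxolan-2-yl member carries an acetal ring of five atoms, two of them oxygens, at the position where the formyl member carries an aldehyde group. On the left-hand side of each reaction stands one molecule: a benzene ring bearing that group and, on the neighbouring ring carbon, a second ring of five atoms, with one oxygen in it and two adjacent carbonyl groups. Within this second ring, C1 carries the benzene ring and is double-bonded to C9, C3 holds O7, C6 holds O8, and O10 links C1 to C6. On the right-hand side stand two molecules. One is the alpha-oxoketene, an open chain in which C1 bears O10 as a ketone oxygen and C9 joins C1 to the ketene unit of C3 and O7. The other is carbon monoxide, made up of C6 and O8. In both members, O10-C6 breaks and C6-C3 breaks. O10-C1 rises to a double bond, C3-C9 rises to a double bond, C9-C1 drops to a single bond, and C6-O8 is a triple bond on the right-hand side. The changed group lies further off on each side: two carbons of the benzene ring stand between it and C1, which is a ring atom on the left-hand side and the ketone carbon on the right-hand side.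

The reaction energies compared are electronic ones, from the single level B3LYP-D3(BJ)/def2-SVP; a difference of 1.0 kcal/mol or less is too close to call; above that, the lower reaction energy is the more negative or less positive one; both reaction energies are defined alike: the difference between the separate, relaxed molecules of the two sides, with the left-hand side subtracted; the same structures, those optimised in the gas phase, are used in both media. In the gas phase the reaction energy of the 1,3-dioxolan-2-yl member is 22.1 kcal/mol and that of the formyl member 20.8 kcal/mol: a difference of 1.3 kcal/mol, and the formyl member lies lower. The reaction energies in a conductor-like polarizable continuum model of toluene are 23.1 kcal/mol (the 1,3-dioxolan-2-yl member) and 21.6 kcal/mol (the formyl member); the two differ by 1.5 kcal/mol, with the formyl member the lower. The difference, the formyl member's reaction energy less the 1,3-dioxolan-2-yl member's, is what a formal exchange would cost or give: the formyl member's reaction forwards together with the 1,3-dioxolan-2-yl member's backwards. As the medium changes, the 1,3-dioxolan-2-yl member's reaction energy shifts by +1.0 kcal/mol, the formyl member's by +0.8 kcal/mol; with its sign, the difference is -1.3 kcal/mol before and -1.5 kcal/mol after the change, 0.2 kcal/mol apart. From 235 reactions of this class 341 pairs were formed and counted: the median sizes are 0.9 kcal/mol for the shift of a reaction energy and 0.2 kcal/mol for the change of a difference; in eight pairs out of ten the change stays at 0.5 kcal/mol or less; ranking is possible in the gas phase for 196 pairs: in the conductor-like model of toluene the ranking comes out the same in 190, opposite in none, too close to call in 6; this pair is part of that count. For a pair of the class that was not counted, estimate the difference in the conductor-like model of toluene by the one in the gas phase; eight times out of ten the two lie within 0.5 kcal/mol; the lower member stays the lower in 190 of 196 pairs that can be ranked; single reaction energies are shifted at least twice as much, 0.9 kcal/mol against 0.2 kcal/mol in the median; the accuracy of the continuum model is not what these counts test. This pair: a change of 0.2 kcal/mol in the difference, within the 0.5 kcal/mol that covers eight pairs in ten; the formyl member stays the lower member, in the gas phase and in the conductor-like model of toluene.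

How often such an estimate holds was counted on some computed cases of the class; for further cases it may hold less often.

B3LYP-D3(BJ)/def2-SVP puts the gas-phase reaction energies too high: on the same geometries ωB97M-V/def2-TZVP gives +14.4 kcal/mol for the 1,3-dioxolan-2-yl member and +12.8 kcal/mol for the formyl member.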